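Let's look at what stands on the reacting atoms in `CCC[C:1](=O)[N:8](C)/[C:9](C)=[N:7]/CC>>CCC[C:1](=O)[N:7](CC)/[C:9](C)=[N:8]/C`. On the left, N8 carries a methyl group and the butanoyl group, whose carbonyl carbon is C1. N8 is also bonded to C9, which carries a methyl group of its own and is double-bonded to N7, and N7 bears an ethyl group. On the right, the butanoyl group stands on N7, and N8 keeps its methyl group. So C1-N7 forms and C1-N8 breaks, while N8-C9 rises to a double bond and C9-N7 drops to a single bond.

The step drawn here, read from left to right, is a 1,3-shift of an acyl group between the two nitrogens of an amidine.

What can we say from the drawing alone? The forecaster reasoned that N7 could reach C1 only by bending the acyl group out of conjugation and closing a ring through C1, N8, C9 and N7. It reasoned that the saddle point would combine this awkward approach with lost amide conjugation at N8 and a tetrahedral C1. The forecaster thought that all of this would cost energy. For the two ends of the step, the forecaster reasoned that both isomers would keep the same amide and amidine conjugation. It thought that an ethyl group on the acylated nitrogen would be slightly worse than a methyl group there, and it expected the product to lie slightly above the reactant.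

Before we write any energy on the board, we need one convention: unless something else is named, an energy here is an electronic energy at ωB97M-V/def2-TZVP on geometries from B3LYP-D3(BJ)/def2-SVP in the gas phase, and a barrier is counted from the reactant at its lowest located minimum. For the height of the saddle point, the calculation arrives at a barrier of 31.7 kcal/mol in electronic energy above the reactant at its lowest located minimum at ωB97M-V/def2-TZVP//B3LYP-D3(BJ)/def2-SVP in the gas phase. The blind forecast of 33.0 kcal/mol for the barrier in electronic energy above the reactant at its lowest located minimum at ωB97M-V/def2-TZVP//B3LYP-D3(BJ)/def2-SVP in the gas phase came out 1.3 kcal/mol too high, which counts as a hit.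

Now we walk through the kinds of energy. Zero-point energy is the energy that every vibration keeps even in its lowest quantum state. Next on the board comes a barrier of 30.2 kcal/mol in electronic energy with zero-point energy above the reactant at its lowest located minimum at ωB97M-V/def2-TZVP//B3LYP-D3(BJ)/def2-SVP in the gas phase. For enthalpy we write a barrier of 30.1 kcal/mol in enthalpy above the reactant at its lowest located minimum at ωB97M-V/def2-TZVP//B3LYP-D3(BJ)/def2-SVP in the gas phase. The free energy enters as a barrier of 30.8 kcal/mol in free energy (harmonic, 1 atm) above the reactant at its lowest located minimum at ωB97M-V/def2-TZVP//B3LYP-D3(BJ)/def2-SVP in the gas phase. Our treatment of the low modes gives a barrier of 30.4 kcal/mol in free energy (low modes after Grimme, 1 atm) above the reactant at its lowest located minimum at ωB97M-V/def2-TZVP//B3LYP-D3(BJ)/def2-SVP in the gas phase. The standard state comes next, with a barrier of 30.8 kcal/mol in free energy (harmonic, 1 M) above the reactant at its lowest located minimum at ωB97M-V/def2-TZVP//B3LYP-D3(BJ)/def2-SVP in the gas phase. Its companion entry is a barrier of 30.4 kcal/mol in free energy (low modes after Grimme, 1 M) above the reactant at its lowest located minimum at ωB97M-V/def2-TZVP//B3LYP-D3(BJ)/def2-SVP in the gas phase.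

Now we keep the geometries and change the method. On the geometries optimised at B3LYP-D3(BJ)/def2-SVP, the saddle point's and those of the minima on both sides, the barrier in electronic energy above the reactant at its lowest located minimum in the gas phase comes to 30.3 kcal/mol at B3LYP-D3(BJ)/def2-SVP, 30.5 kcal/mol at B3LYP-D3(BJ)/def2-TZVP, 33.7 kcal/mol at M06-2X/def2-TZVP, 30.0 kcal/mol at ωB97X-D/6-311+G(d,p) and 31.7 kcal/mol at ωB97M-V/def2-TZVP. Let's take the comparisons one at a time, starting with the basis set alone. Set against B3LYP-D3(BJ)/def2-SVP, B3LYP-D3(BJ)/def2-TZVP//B3LYP-D3(BJ)/def2-SVP moves the barrier, counted from the reactant at its lowest located minimum, by 0.2 kcal/mol, which counts as about the same, both in electronic energy in the gas phase. Now the other two methods. Set against B3LYP-D3(BJ)/def2-SVP, M06-2X/def2-TZVP//B3LYP-D3(BJ)/def2-SVP raises the barrier, counted from the reactant at its lowest located minimum, by 3.4 kcal/mol, both in electronic energy in the gas phase. For the third comparison, set against B3LYP-D3(BJ)/def2-SVP, ωB97X-D/6-311+G(d,p)//B3LYP-D3(BJ)/def2-SVP moves the barrier, counted from the reactant at its lowest located minimum, by 0.4 kcal/mol, which counts as about the same, both in electronic energy in the gas phase.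

Where does the step lead? The path has a -0.9 kcal/mol reaction energy in electronic energy between the minima at the two ends of the path at ωB97M-V/def2-TZVP//B3LYP-D3(BJ)/def2-SVP in the gas phase. We also note a -0.7 kcal/mol reaction energy in electronic energy between the minima at the two ends of the path at B3LYP-D3(BJ)/def2-SVP in the gas phase. The two sides show a -0.4 kcal/mol reaction energy in electronic energy between the separate, relaxed molecules of the two sides at ωB97M-V/def2-TZVP//B3LYP-D3(BJ)/def2-SVP in the gas phase. The blind forecast of 1.0 kcal/mol for the reaction energy in electronic energy between the separate, relaxed molecules of the two sides at ωB97M-V/def2-TZVP//B3LYP-D3(BJ)/def2-SVP in the gas phase came out 1.4 kcal/mol too high, which counts as a hit.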